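How far can the median of a class stand in for one of its members? You can put that question to a single case, and the case begins with its drawings.

Look at the reactant `[H]/N=[C:6](/C)[N@H+:8](O)[O-:5]`. C6 carries a methyl group, a double bond to an imine nitrogen, and a single bond to N8. N8 is drawn with a positive formal charge; it holds a hydrogen, a hydroxyl group and O5, which is drawn with a negative formal charge. Now look at the product `[H]/N=[C:6](/C)[O:5][NH:8]O`. What has moved? C6 now sits on O5, and O5 stands between C6 and N8. Read the bonds off the two drawings: C6-O5 forms, and N8-C6 breaks. The formal charges on N8 and O5 are gone in the product as drawn. C6 travels from one neighbour to the next, so the reacting atoms C6, N8 and O5 form a ring of three atoms at the transition state.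

How high is the climb for this shift? To speak of energies you need a convention: what follows is electronic energy at ωB97M-V/def2-TZVP on geometries from B3LYP-D3(BJ)/def2-SVP in the gas phase wherever nothing else is named, with each barrier counted from the minimum at the reactant end of the path. For this rearrangement the calculation finds a barrier of 27.9 kcal/mol in electronic energy above the minimum at the reactant end of the path at ωB97M-V/def2-TZVP//B3LYP-D3(BJ)/def2-SVP in the gas phase. And where does the path end? The product end comes with a reaction energy of -18.5 kcal/mol in electronic energy between the minima at the two ends of the path at ωB97M-V/def2-TZVP//B3LYP-D3(BJ)/def2-SVP in the gas phase.

Now put that number aside and ask what you have in hand when only relatives of this reaction are computed. What makes them relatives?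

The class is defined by the bonds that form, break and change their bond order (C6-O5 forms, N8-C6 breaks, and N8-O5 changes its bond order), by one reactant molecule and by the RGD1 data set, computed anew at B3LYP-D3(BJ)/def2-SVP; nothing else is shared by rule. The numbers of the class are counted over the 47 reactions of this class from the RGD1 data set that we have computed anew, each with a path of our own that joins its two ends.

Where does the middle of this collection lie? The anchor is a median barrier of the class of 27.2 kcal/mol in electronic energy above the minimum at the reactant end of the path. Toward the bottom of the spread you find a 10th-percentile barrier of the class of 18.2 kcal/mol. Remember what a median is: a property of the collection, and it is not this reaction's barrier.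

What does the card say for our case when our case is taken out? Here the class card's estimate of 26.9 kcal/mol for the barrier in electronic energy above the minimum at the reactant end of the path at ωB97M-V/def2-TZVP//B3LYP-D3(BJ)/def2-SVP in the gas phase, made without this reaction, came out 1.0 kcal/mol too low. How good is such an estimate across the collection? The test yields a mean absolute error of 8.0 kcal/mol for the card's own estimate of the barrier in electronic energy (the median of the other members), each member left out in turn, and for 15% of the members the left-out estimate lies within two kcal/mol of the calculated barrier.

The same game can be played with geometry. What do the saddle points of the collection look like along the forming bond? They show a median C6-O5 length of 1.71 Å at the transition states of the class, with a 90th-percentile C6-O5 length of 2.05 Å. Along the breaking bond there is a 90th-percentile N8-C6 length of 1.99 Å. And our own saddle point? The optimised structure has C6-O5 at 1.73 Å and N8-C6 at 1.55 Å at the transition state. For the new bond, the class card's estimate of 1.71 Å for C6-O5 at the transition state, made without this reaction, came out 0.02 Å too short. For the bond to nitrogen, the class card's estimate of 1.59 Å for N8-C6 at the transition state, made without this reaction, came out 0.04 Å too long.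

Which of the two bonds has come further at that point? One convention before the answer: bond orders are Wiberg bond orders in the IAO basis, at B3LYP-D3(BJ)/def2-SVP. By that count, at the transition state, N8-C6 is less advanced than C6-O5, and this is an early transition state.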